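Let us start with what the forecaster could see, and what stayed hidden. It had the drawn structures, the list of bonds that change, the method and the medium; it had no computed number at all. On the board we have the reactant `C=[C:4](C)/[N:9]=[C:2](/N)[NH:6]N`, and on the other side the two fragments `C=[C:4](C)[NH:6]N` and `N[C:2]#[N:9]`. Reading the drawing, N6 carries a hydrogen and an amino group and sits on C2. C2 also bears an amino group and is doubly bonded to N9, and N9 is attached to C4, the carbon with the methyl group and the methylene end. In this step N6-C4 forms, C4-N9 breaks and N6-C2 breaks. The reacting atoms C4, N9, C2 and N6 close a ring of four atoms at the transition state.

Now the forecast. The forecaster reasoned that a four-centre shift of this kind should be costly, since the new bond would form at a poor angle for overlap. It thought that the lone pair on N6 could reach C4 while multiple-bond character moved toward C2 and N9, and it expected this help from the heteroatoms to bring the cost down. The forecaster pictured the amino group on C2 as a support for the developing cyano carbon, and it expected C4 to take up the incoming nitrogen without a build-up of charge. The forecaster judged the departing fragment to be a stable molecule, so that the transition state should come near the middle of the path. For the two breaking bonds, C4-N9 was expected to be the more stretched one, and N6-C2 was expected to be only moderately elongated.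

We turn to the optimised saddle point, and we take geometry before energy. In the reactant we find C4-N9 at 1.40 Å at the reactant end of the path, and at the top of the path we find C4-N9 at 1.90 Å at the transition state. On that distance, the forecast of 1.85 Å for C4-N9 is 0.05 Å shorter than the calculated value and counts as a hit. The other breaking bond starts as N6-C2 at 1.39 Å at the reactant end of the path and is found as N6-C2 at 1.49 Å at the transition state. The forecast of 1.55 Å for N6-C2 is 0.06 Å longer than the calculated value and counts as a hit. The new bond appears as N6-C4 at 1.64 Å.

How far has each bond come? A word on definitions: bond orders are Wiberg bond orders in the IAO basis and charges are IAO charges, at B3LYP-D3(BJ)/def2-SVP. In these terms N6-C4 stands at 63% of its change in bond order at the transition state, and C4-N9 stands at 56% of its change in bond order. For the third bond, N6-C2 stands at 25% of its change in bond order. Overall, on average the three forming and breaking bonds stand at 48% of their change in bond order. As for where the saddle point sits, the blind forecast that the transition state would be central holds: the saddle point is central.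

What remains is the height. Our convention: energies are given in electronic energy at ωB97M-V/def2-TZVP//B3LYP-D3(BJ)/def2-SVP in the gas phase, unless something else is named, and a barrier is counted from the minimum at the reactant end of the path. The calculation yields a 79.4 kcal/mol barrier in electronic energy above the minimum at the reactant end of the path at B3LYP-D3(BJ)/def2-SVP in the gas phase, and with the second functional a 77.7 kcal/mol barrier in electronic energy above the minimum at the reactant end of the path at M06-2X/def2-TZVP//B3LYP-D3(BJ)/def2-SVP in the gas phase. The third functional returns a 76.4 kcal/mol barrier in electronic energy above the minimum at the reactant end of the path at ωB97M-V/def2-TZVP//B3LYP-D3(BJ)/def2-SVP in the gas phase. Against that number, the blind forecast of 42.0 kcal/mol for the barrier in electronic energy above the minimum at the reactant end of the path at ωB97M-V/def2-TZVP//B3LYP-D3(BJ)/def2-SVP in the gas phase lies 34.4 kcal/mol under the calculated value.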